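Look at what hangs on the reacting atoms in `C/[CH:3]=[S+:8]/[O-:2].CC(=O)O[C:5]1=[CH:7]CCCC1>>CC(=O)O[C@@:5]12CCCC[C@@H:7]1[O:2][S:8][C@@H:3]2C`. On the left, C3 carries a methyl group and one hydrogen and is double-bonded to S8, which carries a positive charge and holds O2 with its negative charge. On the right, C5 carries the acetoxy group through its oxygen, C7 carries one hydrogen, and the two share the double bond of a six-membered carbon ring. Two bonds form, C3-C5 and O2-C7. C3-S8 drops to a single bond, and so does C5-C7.

As drawn, from left to right, this step is a 1,3-dipolar cycloaddition of a sulfine (a thiocarbonyl oxide) to an alkene. The ring that holds the reacting double bond sits under the dipole's middle atom, and the group on that ring's reacting carbon points away from that atom.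

How high is the barrier to this step? In which kind of energy is it quoted, and counted from where?

Start with the plain convention: barriers are counted from the separated molecules; unless something else is named they are given in electronic energy, in the gas phase, at ωB97M-V/def2-TZVP//B3LYP-D3(BJ)/def2-SVP. The calculation places the saddle point at a barrier of 22.8 kcal/mol in electronic energy above the separated molecules at ωB97M-V/def2-TZVP//B3LYP-D3(BJ)/def2-SVP in the gas phase. With the zero-point term included, the count comes to a barrier of 24.1 kcal/mol in electronic energy with zero-point energy above the separated molecules at ωB97M-V/def2-TZVP//B3LYP-D3(BJ)/def2-SVP in the gas phase. Enthalpy is the next kind of energy, with a barrier of 23.6 kcal/mol in enthalpy above the separated molecules at ωB97M-V/def2-TZVP//B3LYP-D3(BJ)/def2-SVP in the gas phase. Free energy comes after that, and the plain harmonic treatment gives a barrier of 37.3 kcal/mol in free energy (harmonic, 1 atm) above the separated molecules at ωB97M-V/def2-TZVP//B3LYP-D3(BJ)/def2-SVP in the gas phase. Grimme's treatment of the low modes leads to a barrier of 37.8 kcal/mol in free energy (low modes after Grimme, 1 atm) above the separated molecules at ωB97M-V/def2-TZVP//B3LYP-D3(BJ)/def2-SVP in the gas phase.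

A standard state is the reference that every species is taken to stand at when a free energy is quoted: for dissolved molecules a fixed concentration, for gases a fixed pressure. On the concentration footing, the harmonic free energy comes out as a barrier of 35.4 kcal/mol in free energy (harmonic, 1 M) above the separated molecules at ωB97M-V/def2-TZVP//B3LYP-D3(BJ)/def2-SVP in the gas phase. The low-mode treatment on that same footing has a barrier of 35.9 kcal/mol in free energy (low modes after Grimme, 1 M) above the separated molecules at ωB97M-V/def2-TZVP//B3LYP-D3(BJ)/def2-SVP in the gas phase.

All of these counts begin with the two molecules apart. The partners can also meet in a complex, and the count can begin there. From that starting point, the saddle point stands at a barrier of 28.8 kcal/mol in electronic energy above the complex of the two partners at ωB97M-V/def2-TZVP//B3LYP-D3(BJ)/def2-SVP in the gas phase. In free energy on the concentration footing, the same starting point gives a barrier of 31.9 kcal/mol in free energy (harmonic, 1 M) above the complex of the two partners at ωB97M-V/def2-TZVP//B3LYP-D3(BJ)/def2-SVP in the gas phase.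

Counted from the complex of the two partners the barrier in electronic energy at B3LYP-D3(BJ)/def2-SVP in the gas phase is 9.3 kcal/mol higher than counted from the separated molecules. Keep basis-set superposition in mind: with a double-zeta basis, partners that sit close use each other's basis functions, so the complex and the saddle point both come out a few kcal/mol too low relative to the separated molecules.

The step ends with a reaction energy in electronic energy between the minima at the two ends of the path at ωB97M-V/def2-TZVP//B3LYP-D3(BJ)/def2-SVP in the gas phase that comes to -24.9 kcal/mol. The path also has a reaction energy in electronic energy between the minima at the two ends of the path at B3LYP-D3(BJ)/def2-SVP in the gas phase that comes to -29.8 kcal/mol.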